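`C[O:7][CH:4](N)[CH2:1][OH:3]`

A methoxy group and an amino group sit on C4, and a hydroxyl group sits on the neighbouring C1, in the step `C[O:7][CH:4](N)[CH2:1][OH:3]>>C[O:7][CH2:1][CH:4](N)[OH:3]`. In this step, as in every member of its class, two carbon-oxygen bonds form and two carbon-oxygen bonds break; the members are steps that start from one molecule, all from two public data sets and recomputed here. Of a structure only the changing bonds, and which of them have an atom in common, decide on membership; 9 non-hydrogen atoms is the largest member's size. The reactant `C[O:7][CH:4](N)[CH2:1][OH:3]` is an open chain, neutral as drawn, with no formal charge on any atom. Its C4 carries three things besides C1: the methoxy oxygen O7, the nitrogen of the amino group and one hydrogen. That puts an oxygen and a nitrogen on one carbon. C1 carries the hydroxyl oxygen O3 and two hydrogens. O7 bears the methyl group, and O3 bears a hydrogen. O3 stands two bonds from C4, and O7 stands two bonds from C1. The step takes both oxygens off their carbons and puts each on the other: C4-O7 breaks, C1-O3 breaks, C4-O3 forms and C1-O7 forms. At the saddle point the reacting atoms C1, O3, C4 and O7 make up a ring of four atoms. In the product `C[O:7][CH2:1][CH:4](N)[OH:3]`, C4 bears the hydroxyl group beside the amino group and its hydrogen, and C1 is a methylene carbon bearing the methoxy group. The two barriers are taken from the minimum at the reactant end of the path; one level serves throughout, B3LYP-D3(BJ)/def2-SVP in the gas phase, for geometries and harmonic frequencies too; in this class one molecule passes through the saddle point. Vibrations keep half a quantum each even at absolute zero: the zero-point energy; its change on the way to the saddle point goes into the barrier. The electronic barrier of this step, 79.4 kcal/mol, becomes 75.2 kcal/mol with zero-point energy: the correction amounts to -4.2 kcal/mol. Over 127 counted steps of the class: a median correction of -3.4 kcal/mol, -4.2 kcal/mol to -2.8 kcal/mol for four in five; this step's correction lies at the lower end of that range. For a further step of the class: its electronic barrier less 3.4 kcal/mol, margin 0.8 kcal/mol: enough in at least four of five counted steps. Checked on this step itself: 76.0 kcal/mol from the rule, 75.2 kcal/mol from the calculation, a distance of 0.8 kcal/mol, inside the margin.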